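Study notes, the reaction as drawn: `COC(C[S:8][O:7][CH2:6][C:9]#[CH:5])OC>>COC(C[S@:8]([CH:5]=[C:9]=[CH2:6])=[O:7])OC`. S8 carries a methylene group on one side, and that methylene leads to a carbon bearing two methoxy groups and one hydrogen; on its other side S8 is singly bonded to O7. O7 goes on to the methylene carbon C6, C6 to the alkyne carbon C9, and C9 is triple-bonded to C5, the terminal alkyne carbon. C6 carries two hydrogens and C5 carries one, with no other substituent on either carbon. The reactant is an open chain with no ring anywhere in it. In this step C5-S8 forms and C6-O7 breaks, and the reacting atoms S8, O7, C6, C9 and C5 make up a ring of five atoms at the transition state. O7-S8 rises to a double bond, C9-C6 rises to a double bond, and C5-C9, drawn triple in the reactant, is drawn double in the product, leaving C9 the middle carbon of an allene. C5 now bears sulfur and its one hydrogen, C6 is a terminal methylene, and S8 is drawn as a stereocentre. The numbers of 38 reactions of our own computing, each, as drawn, a [2,3]-sigmatropic rearrangement of a propargylic sulfenate to an allenyl sulfoxide, stand together on a card (a summary in numbers, counted over reactions of one class) of this reaction's class; without exception they start from a prop-2-ynyl sulfenate whose sulfur stands on a CH2 group. Measured from the minimum at the reactant end of the path, every barrier here is an electronic energy at ωB97M-V/def2-TZVP//B3LYP-D3(BJ)/def2-SVP in the gas phase. Half of the card's barriers lie under 23.1 kcal/mol, half over it; the middle eight tenths reach from 22.3 kcal/mol to 24.0 kcal/mol. With each member left out in turn, the median of the others misses its barrier by 0.5 kcal/mol on the mean and comes within two kcal/mol for 100% of them. The other members' median gives this reaction 23.2 kcal/mol. This reaction's barrier from the calculation itself is 22.2 kcal/mol. Among the card's barriers this one lies at the lower edge of the span that holds eight of ten, within 0.1 kcal/mol of that end. The estimate stands 1.0 kcal/mol too high, which is larger than the 0.5 kcal/mol that the card errs by on the mean. At the saddle point, C5-S8: between 2.27 Å and 2.37 Å in eight of ten of the card's reactions, 2.32 Å by the card's estimate, 2.27 Å in the calculation; C6-O7: between 1.83 Å and 1.94 Å in eight of ten of the card's reactions, 1.87 Å by the card's estimate, 1.85 Å in the calculation.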